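A: Read the groups off the drawing: `FC(F)(F)[C@H:6]([CH:9]=[CH2:8])[C@H:7](c1ccccc1)[CH:1]=[CH2:2]>>FC(F)(F)/[CH:6]=[CH:9]\[CH2:8][CH2:2]/[CH:1]=[CH:7]\c1ccccc1`. C6 carries a trifluoromethyl group and C7 carries a phenyl ring. C6 and C7 are bonded to each other, and each also bears a two-carbon alkene arm: C9=C8 on C6, C1=C2 on C7.

B: And the far ends of those arms, C8 and C2?

A: They are bare methylene ends, with no substituent. On the right of the arrow, the chain runs from the trifluoromethyl group through C6, C9, C8, C2, C1 and C7 to the phenyl ring.

B: Then which bonds change?

A: C8-C2 forms and C6-C7 breaks. C8-C9 drops to a single bond, and so does C1-C2. C9-C6 rises to a double bond, and C7-C1 does too.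

A: The step drawn here, read from left to right, is a Cope rearrangement.

B: Where does the geometry come from?

A: The saddle point and the minima on both sides were optimised at B3LYP-D3(BJ)/def2-SVP. At the saddle point the reacting atoms C6, C7, C1, C2, C8 and C9 form a ring of six atoms, in a chair. Every other level here is a single-point energy on those same structures.

B: Then a few things are open. How high is the barrier for this step? How far does that figure differ from one level to the next? And what lies between the two minima?

A: The level is B3LYP-D3(BJ)/def2-SVP in the gas phase, the energies are given in electronic energy and a barrier is counted from the minimum at the reactant end of the path, unless something else is named.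

B: Begin with the differences. What does going to the first of the other levels do to the barrier?

A: With B3LYP-D3(BJ)/def2-SVP as the reference, M06-2X/6-31G(d)//B3LYP-D3(BJ)/def2-SVP gives a barrier, counted from the minimum at the reactant end of the path, that is 5.5 kcal/mol higher, in electronic energy in the gas phase.

B: And the next level, with the same name and another basis set?

A: With B3LYP-D3(BJ)/def2-SVP as the reference, M06-2X/def2-TZVP//B3LYP-D3(BJ)/def2-SVP gives a barrier, counted from the minimum at the reactant end of the path, that is 5.7 kcal/mol higher, in electronic energy in the gas phase.

B: And the last level, under another name on that same basis set?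

A: With B3LYP-D3(BJ)/def2-SVP as the reference, PBE0-D3(BJ)/def2-TZVP//B3LYP-D3(BJ)/def2-SVP gives a barrier, counted from the minimum at the reactant end of the path, that is 1.6 kcal/mol higher, in electronic energy in the gas phase.

B: Those are differences. What are the barriers themselves, in the same order?

A: For this saddle point, level after level on the same structures (the saddle point and the minima on both sides, from B3LYP-D3(BJ)/def2-SVP), the barrier in electronic energy above the minimum at the reactant end of the path in the gas phase reads 28.5 kcal/mol at B3LYP-D3(BJ)/def2-SVP, 34.0 kcal/mol at M06-2X/6-31G(d), 34.2 kcal/mol at M06-2X/def2-TZVP and 30.1 kcal/mol at PBE0-D3(BJ)/def2-TZVP.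

B: Now the other question, the two ends of the path, where the chain on the right of the arrow stands against the starting structure. What does the reference level say?

A: The calculation arrives at a reaction energy that comes to -5.8 kcal/mol between the minima at the two ends of the path, in electronic energy at B3LYP-D3(BJ)/def2-SVP in the gas phase.

B: And the remaining levels, taken in the same order?

A: Next comes a reaction energy that comes to -4.7 kcal/mol between the minima at the two ends of the path, in electronic energy at M06-2X/6-31G(d)//B3LYP-D3(BJ)/def2-SVP in the gas phase. The other basis set brings a reaction energy that comes to -4.5 kcal/mol between the minima at the two ends of the path, in electronic energy at M06-2X/def2-TZVP//B3LYP-D3(BJ)/def2-SVP in the gas phase. Last stands a reaction energy that comes to -6.1 kcal/mol between the minima at the two ends of the path, in electronic energy at PBE0-D3(BJ)/def2-TZVP//B3LYP-D3(BJ)/def2-SVP in the gas phase.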